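Drawn out, so I can see it: `Fc1c(F)c(F)c([N:3]=[N+:8]=[N-:6])c(F)c1F.C[C:9](C)=[CH:1][N+](=O)[O-]>>C[C:9]1(C)[N:6]=[N:8][N:3](c2c(F)c(F)c(F)c(F)c2F)[C@H:1]1[N+](=O)[O-]`. The alkene `C[C:9](C)=[CH:1][N+](=O)[O-]` carries the nitro group on C1 and two methyl groups on C9. The azide `[N-:6]=[N+:8]=[N:3]c1c(F)c(F)c(F)c(F)c1F` has its pentafluorophenyl ring on N3, with fluorines on both ring carbons next to the one bonded to N3. The other member swaps that ring for 4-cyanophenyl, `N#Cc1ccc([N:3]=[N+:8]=[N-:6])cc1`, with the cyano group on the ring carbon opposite N3. Nothing else differs. The change stands directly on an atom that gains a bond. Two bonds form, N3-C1 and N6-C9, and the five atoms N3, N8, N6, C9 and C1 close a ring. C1-C9 drops to a single bond, and so does N3-N8.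

The forecaster reasoned that the azide would act as the donor and the nitro-bearing alkene as the acceptor. It expected a partial positive charge toward N3 at the transition state. It argued that anything draining electron density from N3 would raise the barrier. The forecaster judged that both aryl groups would make the azide a sluggish partner. The cyano group should pull mainly through the ring from a remote position. The five fluorines should pull by induction, and two of them would act at close range on N3. It expected the ortho fluorines to twist the ring out of the azide plane. Lone pairs on those fluorines should repel the nitro oxygens and add a further penalty. It concluded that the 4-cyanophenyl member would have the lower barrier and that a gap of definite size would separate the two.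

Unless something else is named, barriers are counted from the separated molecules and given in electronic energy, in the gas phase, at ωB97M-V/def2-TZVP//B3LYP-D3(BJ)/def2-SVP. On the order of the two members, the blind forecast that the 4-cyanophenyl member would have the lower barrier does not hold: the barrier in electronic energy above the separated molecules at ωB97M-V/def2-TZVP//B3LYP-D3(BJ)/def2-SVP in the gas phase for the 4-cyanophenyl member, 20.6 kcal/mol, is higher than that for the pentafluorophenyl member, 18.4 kcal/mol. As for the size of the gap, the blind forecast of 2.0 kcal/mol for the gap by which the 4-cyanophenyl member would lie below the other, both barriers taken in electronic energy above the separated molecules at ωB97M-V/def2-TZVP//B3LYP-D3(BJ)/def2-SVP in the gas phase, came out 4.2 kcal/mol too large. Written out from one member to the other, the barrier in electronic energy above the separated molecules at ωB97M-V/def2-TZVP//B3LYP-D3(BJ)/def2-SVP in the gas phase of the pentafluorophenyl member lies 2.2 kcal/mol below that of the 4-cyanophenyl member.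

Now the saddle points. The aryl group stands on N3. The bond to ask about is N3-C1, then N6-C9. For the bonds at the saddle point, the bond orders are of Wiberg's kind, in the IAO basis, at B3LYP-D3(BJ)/def2-SVP. The two members are about the same in the mean share of their change in bond order that the two forming bonds have made, the share of its change in bond order that N3-C1 has made, the share of its change in bond order that N6-C9 has made and the synchronicity, all at the transition state. How far along the path do the two saddle points stand? The transition state is early in both members.

The step ends in the ring, `CC1(C)N=NN(c2c(F)c(F)c(F)c(F)c2F)[C@H]1[N+](=O)[O-]` from the pentafluorophenyl azide and `CC1(C)N=NN(c2ccc(C#N)cc2)[C@@H]1[N+](=O)[O-]` from the 4-cyanophenyl azide. For these two end points, the reaction energy in electronic energy between the separate, relaxed molecules of the two sides at ωB97M-V/def2-TZVP//B3LYP-D3(BJ)/def2-SVP in the gas phase for the 4-cyanophenyl member, -33.6 kcal/mol, and that for the pentafluorophenyl member, -33.7 kcal/mol, are about the same. The two barriers also stand on the geometry's own footing, where the barrier in electronic energy above the separated molecules at B3LYP-D3(BJ)/def2-SVP in the gas phase for the pentafluorophenyl member, 12.2 kcal/mol, is lower than that for the 4-cyanophenyl member, 14.5 kcal/mol.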